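`C[C:4]#[CH:8].C[C:6](=[O:1])[C:5](C)=[CH2:7]`

Six atoms make the ring at the saddle point of this step, C4, C8, O1, C6, C7 and C5 in that order around, in `C[C:4]#[CH:8].C[C:6](=[O:1])[C:5](C)=[CH2:7]>>C[C:4]1=[CH:8][O:1][C:6]2(C)[CH2:7][C:5]12C`. Reading the partners off the drawing: in the alkyne, a triple bond joins C4, which carries the methyl group, to C8, which carries the terminal hydrogen. In the other partner, C6 bears a methyl group and the carbonyl oxygen O1, and its neighbour C5 bears a methyl group and the methylene end C7. Three bonds have to form: C6-C7, C5-C4 and O1-C8. C5-C7 drops to a single bond, C6-O1 drops to a single bond, and C4-C8 drops to a double bond. The product has two rings sharing an edge, a five-membered one through C4, C8, O1, C6 and C5, and a three-membered one through C5, C6 and C7.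

Note for later: the saddle point and the minima on both sides were optimised at B3LYP-D3(BJ)/def2-SVP, and every other level here is a single point on those structures. Two questions stay open. How high is the saddle point above the separated molecules at the geometry's own level? And how far does that number differ from level to level?

For the convention, unless something else is named, an energy here is an electronic energy at B3LYP-D3(BJ)/def2-SVP in the gas phase, and a barrier is counted from the separated molecules. The geometry's own level has a barrier in electronic energy above the separated molecules at B3LYP-D3(BJ)/def2-SVP in the gas phase that comes to 47.3 kcal/mol. Next comes a barrier in electronic energy above the separated molecules at B3LYP/def2-SVP//B3LYP-D3(BJ)/def2-SVP in the gas phase that comes to 54.6 kcal/mol. As for the dispersion term itself, at B3LYP-D3(BJ)/def2-SVP, in electronic energy, the D3(BJ) dispersion term lowers the barrier, counted from the separated molecules, by 7.3 kcal/mol.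

Two levels remain, both single points on the same structures. The calculation finds a barrier in electronic energy above the separated molecules at M06-2X/def2-TZVP//B3LYP-D3(BJ)/def2-SVP in the gas phase that comes to 56.3 kcal/mol. In electronic energy in the gas phase, the change from B3LYP-D3(BJ)/def2-SVP to M06-2X/def2-TZVP//B3LYP-D3(BJ)/def2-SVP raises the barrier, counted from the separated molecules, by 9.0 kcal/mol. The last level to note has a barrier in electronic energy above the separated molecules at ωB97M-V/def2-TZVP//B3LYP-D3(BJ)/def2-SVP in the gas phase that comes to 55.4 kcal/mol. In electronic energy in the gas phase, the change from B3LYP-D3(BJ)/def2-SVP to ωB97M-V/def2-TZVP//B3LYP-D3(BJ)/def2-SVP raises the barrier, counted from the separated molecules, by 8.1 kcal/mol.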